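Student: When someone quotes a barrier for the rearrangement of this allyl aryl ether, how far does that number depend on the level behind it?

Begin with the structures, `O=[N+]([O-])c1c[c:11]([O:4][CH2:10][CH:1]=[CH2:9])[cH:8][cH:6][cH:7]1>>O=[N+]([O-])C1=C[C:11](=[O:4])[C@H:8]([CH2:9][CH:1]=[CH2:10])[CH:6]=[CH:7]1`. The reactant `[CH2:9]=[CH:1][CH2:10][O:4][c:11]1[cH:8][cH:6][cH:7]c([N+](=O)[O-])c1` is a benzene ring that carries two groups: a nitro group and, on C11, the ether oxygen O4. O4 is bonded to the methylene carbon C10, C10 to C1, and C1 holds a double bond to the terminal carbon C9. Next to C11 in the ring stands C8, which bears a hydrogen, and C8 is joined on its other side to C6, then C7.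

Now read the product `[CH2:10]=[CH:1][CH2:9][C@@H:8]1[CH:6]=[CH:7]C([N+](=O)[O-])=C[C:11]1=[O:4]`. The allyl chain sits on C8, attached through C9, so C8-C9 forms. O4 has no partner but C11, so O4-C10 breaks. C11-O4 rises to a double bond, and C10-C1 rises to a double bond, while C1-C9 drops to a single bond. The six atoms O4, C10, C1, C9, C8 and C11 make up the ring of reacting atoms at the saddle point, in a boat shape. C8 is now a carbon with four single bonds, and the ring no longer has its benzene pattern: C8-C6 is drawn single and C6-C7 double, a change that lies outside the ring of reacting atoms.

Two questions are open. How high is the barrier, and what does the product cost against the ether? For the convention, energies are given in electronic energy at B3LYP-D3(BJ)/def2-SVP in the gas phase, unless something else is named, and a barrier is counted from the minimum at the reactant end of the path.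

On its own optimised geometries the step has a 38.5 kcal/mol barrier in electronic energy above the minimum at the reactant end of the path at B3LYP-D3(BJ)/def2-SVP in the gas phase. Across the step stands a 15.4 kcal/mol reaction energy in electronic energy between the minima at the two ends of the path at B3LYP-D3(BJ)/def2-SVP in the gas phase.

What do single points at two other levels give on those same structures? For the next level the result is a 42.2 kcal/mol barrier in electronic energy above the minimum at the reactant end of the path at PBE0-D3(BJ)/def2-SVP//B3LYP-D3(BJ)/def2-SVP in the gas phase. As a shift, going from B3LYP-D3(BJ)/def2-SVP to PBE0-D3(BJ)/def2-SVP//B3LYP-D3(BJ)/def2-SVP, in electronic energy in the gas phase, raises the barrier, counted from the minimum at the reactant end of the path, by 3.7 kcal/mol. Between ether and dienone this level has a 15.3 kcal/mol reaction energy in electronic energy between the minima at the two ends of the path at PBE0-D3(BJ)/def2-SVP//B3LYP-D3(BJ)/def2-SVP in the gas phase.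

The third level yields a 47.8 kcal/mol barrier in electronic energy above the minimum at the reactant end of the path at ωB97M-V/def2-SVP//B3LYP-D3(BJ)/def2-SVP in the gas phase. Its two ends are separated by a 14.7 kcal/mol reaction energy in electronic energy between the minima at the two ends of the path at ωB97M-V/def2-SVP//B3LYP-D3(BJ)/def2-SVP in the gas phase. Against the geometry's own level, going from B3LYP-D3(BJ)/def2-SVP to ωB97M-V/def2-SVP//B3LYP-D3(BJ)/def2-SVP, in electronic energy in the gas phase, raises the barrier, counted from the minimum at the reactant end of the path, by 9.3 kcal/mol.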